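What has to change in `CC(=O)c1ccc([C:1]2=[C:3](Cl)[C:4](=O)[C:5](=[O:6])[N:9]2C)cc1>>CC(=O)c1ccc(/[C:1]([C:3](Cl)=[C:4]=O)=[N:9]\C)cc1.[C-:5]#[O+:6]`, and what barrier does that step carry?

N9-C5 and C5-C4 are the bonds that have to break, and the drawing shows no bond forming between atoms that were apart. The step drawn here, read from left to right, is a loss of carbon monoxide from a pyrrole-2,3-dione to an imidoylketene.

Start with the reactant, `CC(=O)c1ccc([C:1]2=[C:3](Cl)[C:4](=O)[C:5](=[O:6])[N:9]2C)cc1`. Its five-membered ring runs through C1, C3, C4, C5 and N9 and closes back on C1. C1 carries an aryl ring with an acetyl group para to it, and a double bond joins C1 to C3. C3 carries chlorine. C4 and C5 are neighbouring carbonyl carbons: C4 holds a ketone oxygen, while C5 holds O6 and is bound to N9 as an amide. N9 carries a methyl group.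

Cutting N9-C5 and C5-C4 takes C5 out of the ring with O6 attached, and these two atoms make up `[C-:5]#[O+:6]`, carbon monoxide. There C5-O6 is drawn as a triple bond, with a formal negative charge on C5 and a formal positive charge on O6. The ring is gone, and the open chain `C/[N:9]=[C:1](/[C:3](Cl)=[C:4]=O)c1ccc(C(C)=O)cc1` remains. In it, N9-C1 rises to a double bond, an imine with the methyl group on N9 and the aryl ring on C1. C3-C1 drops to a single bond. C4-C3 rises to a double bond, and C4 now bears two double bonds, one to C3 and one to its oxygen, as the ketene end of the chain.

B3LYP-D3(BJ)/def2-SVP, gas phase, for energies, geometries and harmonic frequencies alike; in this class one molecule passes through the saddle point, and both barriers count from the reactant at its lowest located minimum. No vibration is ever at rest; what all of them keep at absolute zero is the zero-point energy, and its change enters the barrier. This step's barrier: 50.4 kcal/mol in electronic energy, 46.8 kcal/mol with zero-point energy; the correction is -3.6 kcal/mol. -3.5 kcal/mol is the median correction over 220 of the class's steps, and -3.7 kcal/mol to -3.2 kcal/mol holds four in five of them; the step told here lies inside that range. A margin of 0.3 kcal/mol around the electronic barrier less 3.5 kcal/mol took in at least four in five of these steps: keep it for a further step. Here: 50.4 kcal/mol less 3.5 kcal/mol leaves 46.9 kcal/mol, against 46.8 kcal/mol computed: 0.1 kcal/mol apart, inside the margin.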